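As drawn in `CC/[N:9]=[N+:3](\C)[N-:7]C(C)=O.[CH:2]#[CH:4]>>CC[N:9]1[N:3](C)[N:7](C(C)=O)[CH:4]=[CH:2]1`, N9 carries an ethyl group, the central N3 carries a methyl group and N7 carries an acetyl group, while C2 and C4 bear hydrogen alone. N3 is formally positive and N7 formally negative, and N9 is joined to N3 by a double bond. The step drawn here, read from left to right, is a 1,3-dipolar cycloaddition of an azimine to an alkyne. Partner A is `CC/[N:9]=[N+:3](\C)[N-:7]C(C)=O`, which bears N3, N7 and N9, and partner B is `[CH:2]#[CH:4]`, which bears C2 and C4.

Two bonds form in this step, N9-C2 and N7-C4. In the drawn product N9-N3 drops to a single bond, and C2-C4 goes from a triple bond to a double bond. That product is a five-membered ring.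

The two nitrogen ends of partner A differ in their substituents, and a forecast can start there. The forecaster reasoned that the acetyl group should delocalize the charge of N7 onto its oxygen and leave N7 a weaker nucleophile. The forecaster expected the first contact to run through the other terminus, N9. The forecaster expected N9-C2 to be the more developed bond at the transition state, with N7-C4 lagging and clearly longer. The acetyl group should also tame partner A somewhat. The forecaster reasoned that partner B should be a sluggish reactant for want of polarization and for the cost of bending its hydrogens out of line.

Now the saddle point itself. The optimised structure has 2.16 Å for N9-C2 and 2.12 Å for N7-C4 at the transition state. The forecast of 2.15 Å for N9-C2 came out 0.01 Å too short, which counts as a hit. As for the contact at the acetyl end, the forecast of 2.35 Å for N7-C4 came out 0.23 Å too long.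

How far has each bond come at this geometry? Charges are IAO charges and bond orders are Wiberg bond orders in the IAO basis, at B3LYP-D3(BJ)/def2-SVP. The calculation finds N9-C2 with a bond order of 0.34 at the transition state and N7-C4 with a bond order of 0.32. The two drawn multiple bonds stand at N9-N3 with a bond order of 1.38 and C2-C4 with a bond order of 2.54. The two forming bonds have made 30% of their change in bond order on average, and the structure has a synchronicity of 1.00 at the transition state. On the relative progress of the two contacts, the blind forecast that N9-C2 would be further along than N7-C4 at the transition state does not hold: at the transition state, N7-C4 and N9-C2 are about equally far along. Along the path N7-C4 and N9-C2 change together, and the path runs in one stage. The saddle point is early.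

The frontier orbitals of the two partners come next. The gap from the HOMO of partner A to the LUMO of partner B at B3LYP-D3(BJ)/def2-SVP, 7.4 eV, is larger than the gap from the HOMO of partner B to the LUMO of partner A at B3LYP-D3(BJ)/def2-SVP, 5.9 eV.

For the energetics, energies are given in electronic energy at PBE0-D3(BJ)/def2-TZVP//B3LYP-D3(BJ)/def2-SVP in the gas phase, unless something else is named, and a barrier is counted from the separated molecules. What does it cost to bend each partner into shape? The electronic distortion energy of partner B at B3LYP-D3(BJ)/def2-SVP in the gas phase, 9.1 kcal/mol, is larger than that of partner A, 7.7 kcal/mol. Opposite these costs stands an electronic interaction energy of -8.6 kcal/mol between the two distorted partners at the transition state at B3LYP-D3(BJ)/def2-SVP in the gas phase.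

How high, then, is the step? The calculation arrives at a barrier in electronic energy above the separated molecules at PBE0-D3(BJ)/def2-TZVP//B3LYP-D3(BJ)/def2-SVP in the gas phase that comes to 11.0 kcal/mol. The blind forecast of 18.0 kcal/mol for the barrier in electronic energy above the separated molecules at PBE0-D3(BJ)/def2-TZVP//B3LYP-D3(BJ)/def2-SVP in the gas phase came out 7.0 kcal/mol too high. The step ends in the ring, with a -69.1 kcal/mol reaction energy in electronic energy between the separate, relaxed molecules of the two sides at PBE0-D3(BJ)/def2-TZVP//B3LYP-D3(BJ)/def2-SVP in the gas phase. With the geometries unchanged, a better level, ωB97M-V/def2-TZVP, gives this step a reaction energy of -66.3 kcal/mol.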